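Two new bonds have to be made in `c1ccc([C:7]#[N+:2][S-:9])cc1.CCS[CH:6]=[CH2:8]>>CCS[C@@H:6]1[S:9][N:2]=[C:7](c2ccccc2)[CH2:8]1`: C7-C8 and S9-C6. No bond is drawn as cut outright. C8-C6, a double bond in `C=CSCC`, drops to a single bond in the ring of `CCS[C@H:6]1[CH2:8][C:7](c2ccccc2)=[N:2][S:9]1`. C7-N2 is drawn as a triple bond in `[S-][N+]#Cc1ccccc1` and as a double bond in the product. As drawn, from left to right, this step is a 1,3-dipolar cycloaddition of a nitrile sulfide to an alkene.

The structures say which atoms meet. In the nitrile sulfide, C7 carries the phenyl ring and is joined to N2, which bears the formal positive charge, and N2 is joined to S9, which bears the formal negative charge. In the alkene, C6 carries the ethylthio group and C8 is the methylene end. C7-C8 therefore links the carbon of the nitrile sulfide to that methylene end, and S9-C6 links its sulfur to the carbon that bears the ethylthio group. The product as drawn holds a five-membered ring, with sulfur and nitrogen as neighbours in it and with the phenyl ring and the ethylthio group as its two substituents. Both groups are drawn unchanged on the two sides of the reaction. C6 has four different neighbours in the product and is drawn there with a defined configuration.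

Energies are given in electronic energy at B3LYP-D3(BJ)/def2-SVP in the gas phase and a barrier is counted from the complex of the two partners, unless something else is named. By bond order is meant the Wiberg bond order in the IAO basis.

The atoms to watch along the path are C7 and C8 on the one hand, S9 and C6 on the other: at 3% of the stretch of the path in which the bonds change, the electronic energy at B3LYP-D3(BJ)/def2-SVP in the gas phase is 9.0 kcal/mol above the complex of the two partners, with C7-C8 at 2.63 Å (bond order 0.07), S9-C6 at 3.20 Å (0.05).

Where does the transition state lie? The transition state comes at 28% of the stretch of the path in which the bonds change. And what do C7-C8 and S9-C6 show at that place? At 28% of the stretch of the path in which the bonds change, the electronic energy at B3LYP-D3(BJ)/def2-SVP in the gas phase is 12.8 kcal/mol above the complex of the two partners, with C7-C8 at 2.20 Å (bond order 0.30), S9-C6 at 2.98 Å (0.19).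

How high is the barrier that this saddle point defines? The calculation gives a barrier of 12.8 kcal/mol at B3LYP-D3(BJ)/def2-SVP in the gas phase, in electronic energy, above the complex of the two partners. Beside it stands a barrier of 16.3 kcal/mol at ωB97M-V/def2-TZVP//B3LYP-D3(BJ)/def2-SVP in the gas phase, in electronic energy, above the complex of the two partners.

How far have the two forming bonds come at that saddle point, judged by bond order? At the transition state the two forming bonds stand, on average, at 25% of their change in bond order; under 40% counts as early and over 60% as late, so it is early; the per cent of the stretch measures something else, the place on the way. Along the path the bonds change in one stage.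

C7-C8 and S9-C6 are the bonds to read once more: at 99% of the stretch of the path in which the bonds change, the electronic energy at B3LYP-D3(BJ)/def2-SVP in the gas phase is 26.8 kcal/mol below the complex of the two partners, with C7-C8 at 1.53 Å (bond order 0.98), S9-C6 at 2.06 Å (0.86). From the point at 99% of that stretch the energy has 6.7 kcal/mol yet to fall to the minimum at the product end of the path. The step carries a -33.5 kcal/mol reaction energy at B3LYP-D3(BJ)/def2-SVP in the gas phase, in electronic energy, between the minima at the two ends of the path. B3LYP-D3(BJ)/def2-SVP puts this step's reaction energy too high: on the same geometries ωB97M-V/def2-TZVP gives -43.3 kcal/mol.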